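Look at the two reactions as drawn before you think about any energy. The hydrogen member is `O=[C:9](O)[O:5]O.C=[CH2:1]>>O=[CH:9]O.C=[CH:1][O:5]O`, and the methyl member is `O=[C:9](O)[O:5]O.C=[CH:1]C>>C=[C:1](C)[O:5]O.O=[CH:9]O`. In both, the peroxy acid `O=[C:9](O)[O:5]O` meets an alkene. O5 is the peroxide oxygen bonded to the carbonyl carbon C9, and H1 is a vinylic hydrogen on the alkene carbon C1. Between reactants and products, C9-O5 breaks and C1-H1 breaks. In exchange, the bond between O5 and C1 forms and the bond between H1 and C9 forms. The reacting atoms form a ring of four atoms at the transition state.

What is changed? One group on C1, a hydrogen in ethene and a methyl group in propene. Where does it sit? Directly on an atom that gives up one bond and receives another.

What would you say with only the drawings before you? A forecaster who saw only the structures reasoned that C1 would be drained of electron density by the arriving oxygen and by the departing hydrogen. It reasoned that C1 would therefore take on partial positive character at the saddle point. A methyl group on C1 was expected to donate electron density and support that charge. The forecaster thought the extra space demanded by the methyl group would count for little against this electronic help. It also reasoned that a substituted vinylic carbon should grip its hydrogen less tightly. The forecaster therefore expected the methyl member to have the lower barrier, by a clear margin.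

For the energies, the level is B3LYP-D3/TZVP in the gas phase and the energies are given in electronic energy, unless something else is named; a barrier is counted from the separate reactants, each as the data set optimised it on its own. The energies are the RGD1 data set's own, at B3LYP-D3/TZVP; the set assigned each saddle point to its reaction with a trained classifier and reports no path followed from any of them at a DFT level; bond orders and charges are ours, at B3LYP-D3(BJ)/def2-SVP on the data set's geometries. On which member lies where, the blind forecast that the methyl member would have the lower barrier holds: the barrier in electronic energy at B3LYP-D3/TZVP in the gas phase (above the separate reactants, each as the data set optimised it on its own) for the hydrogen member, 87.3 kcal/mol, is higher than that for the methyl member, 83.5 kcal/mol. As to the size of the difference, the blind forecast of 2.5 kcal/mol for the gap by which the methyl member would lie below the other, both barriers taken in electronic energy at B3LYP-D3/TZVP in the gas phase (above the separate reactants, each as the data set optimised it on its own), came out 1.3 kcal/mol too small, which counts as a hit. In the calculation, the barrier in electronic energy at B3LYP-D3/TZVP in the gas phase (above the separate reactants, each as the data set optimised it on its own) of the methyl member lies 3.8 kcal/mol below that of the hydrogen member.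

Now turn to the two saddle points, and note that bond orders are Wiberg bond orders in the IAO basis, at B3LYP-D3(BJ)/def2-SVP on the data set's geometries. The changed group stands on C1. Which bond do you ask about at once? The one from C1 to H1: the share of its change in bond order that C1-H1 has made at the transition state of the methyl member, 66%, is larger than that at the transition state of the hydrogen member, 47%. The hydrogen is received by C9, and there the share of its change in bond order that C9-H1 has made at the transition state of the hydrogen member, 40%, is smaller than the share of its change in bond order that H1-C9 has made at the transition state of the methyl member, 62%. The other bond at C1 is the one to oxygen, where the share of its change in bond order that O5-C1 has made at the transition state of the hydrogen member, 48%, is larger than the share of its change in bond order that C1-O5 has made at the transition state of the methyl member, 32%. That leaves the bond that the oxygen gives up: the share of its change in bond order that C9-O5 has made at the transition state of the methyl member, 43%, is smaller than that at the transition state of the hydrogen member, 51%.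

How do the bonds stand within each member? For ethene, at the transition state of the hydrogen member, O5-C1 and C1-H1 are about equally far along. For propene, C1-H1 and H1-C9 are about equally far along at the transition state of the methyl member, and at the transition state of the methyl member, C1-H1 is further along than C1-O5. On the carbonyl side, at the transition state of the methyl member, H1-C9 is further along than C9-O5.

How evenly do the four bonds change? The computed answer is that the synchronicity at the transition state of the hydrogen member, 0.95, is larger than that at the transition state of the methyl member, 0.83. Averaged over the four bonds, the mean share of their change in bond order that the four forming and breaking bonds have made at the transition state of the hydrogen member, 46%, and that at the transition state of the methyl member, 51%, are about the same, and the transition state is central in both members. For the products, the reaction energy in electronic energy at B3LYP-D3/TZVP in the gas phase (between the molecules of the two sides, each as the data set optimised it on its own) for the hydrogen member, 11.4 kcal/mol, is higher than that for the methyl member, 9.6 kcal/mol.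

Which quantity at the transition state goes with the barrier in this pair?

In this pair the lower barrier in electronic energy at B3LYP-D3/TZVP in the gas phase goes with the larger share of its change in bond order that C1-H1 has made at the transition state.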